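The bonds to make and to break can be read off this drawing: `C[C:4](=O)[O:6]/[C:1](C)=[N:2]/c1cccc(Cl)c1>>C[C:4](=O)[N:2](c1cccc(Cl)c1)[C:1](C)=[O:6]`. As drawn, from left to right, this step is a Mumm rearrangement. N2-C4 is the new bond, and O6-C4 is the bond that is lost.

On the left stands an open-chain isoimide. C1 carries a methyl group, a double bond to N2 and a single bond to O6. O6 also carries an acetyl group, whose carbonyl carbon is C4, and C4 bears a methyl group and a carbonyl oxygen. N2 carries a benzene ring with a chlorine meta to the nitrogen, and it has no hydrogen.

On the right stands an imide, and the two molecules are isomers. N2 is bonded to three carbons: C1, C4 and the ring carbon. C1 and C4 are now both carbonyl carbons, each with a methyl group. O6 and N2 both stand on C1, and the acetyl group passes between them as C4 leaves O6 for N2. C1-O6 rises to a double bond, with O6 as the new carbonyl oxygen on C1. C1-N2 drops to a single bond.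

All energies are electronic energies in the gas phase; both levels are run on one set of geometries, from B3LYP-D3(BJ)/def2-SVP; reaction energies are differences between the reactant and the product, each at its lowest located minimum. From B3LYP-D3(BJ)/def2-SVP to B3LYP-D3(BJ)/def2-TZVP this step's reaction energy goes from -13.8 kcal/mol to -11.5 kcal/mol: a shift of +2.3 kcal/mol. For this class (147 counted steps), the same change of level shifts the reaction energy by +2.1 kcal/mol in the median, by +1.2 kcal/mol to +2.8 kcal/mol in eight of ten; among those counted, this step lies inside that span. Given a further step of the class, the reaction energy at B3LYP-D3(BJ)/def2-TZVP is estimated as the one at B3LYP-D3(BJ)/def2-SVP plus 2.1 kcal/mol, give or take 0.9 kcal/mol, that span's farthest reach from its median; the margin tells how well the one level can stand in for the other in this class, not how accurate either is. On this step: -13.8 kcal/mol plus 2.1 kcal/mol gives -11.7 kcal/mol, where B3LYP-D3(BJ)/def2-TZVP gives -11.5 kcal/mol; the difference, 0.2 kcal/mol, is inside the margin.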